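`[CH:1]#[N+:9][NH-:3].CCO[C:8](C)=[CH2:7]`

A ring of five atoms at the saddle point, C1, N9, N3, C7 and C8, holds every bond change of the step `[CH:1]#[N+:9][NH-:3].CCO[C:8](C)=[CH2:7]>>CCO[C@@:8]1(C)[CH:1]=[N:9][NH:3][CH2:7]1`. Three of the five, C1, N9 and N3, make up the nitrile imine, the three-atom partner. C1 carries one hydrogen and is drawn with a triple bond to N9; N9 bears a formal positive charge; N3 carries one hydrogen and a formal negative charge. The other two atoms, C7 and C8, are the double bond of the enol ether. C7 is a methylene end, and C8 carries a methyl group and an ethoxy group. Each partner offers two ends, C1 and N3 on one side, C7 and C8 on the other, and the product as drawn pairs C1 with C8 and N3 with C7. Thus C1-C8 and N3-C7 are the two new bonds, and both form in the same step. C8-C7 drops to a single bond. C1-N9 is drawn triple in the reactant and double in the product, while N9-N3 is drawn single on both sides. The drawn product is a five-membered ring with one carbon-nitrogen double bond. Counting bonds at the nitrogens settles the formal charges: N9 now has a double bond to C1 and a single bond to N3, N3 has single bonds to N9, C7 and its hydrogen, and neither atom carries a formal charge in the product. C8 ends up bonded to four different groups, namely the ethoxy oxygen, the methyl group, C1 and C7, and the product is drawn with one definite configuration at this centre.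

Each number in a solvent rests on single points at the gas-phase geometries, in electronic energy at B3LYP-D3(BJ)/def2-SVP, and is set against the gas phase; the barrier is counted from the complex of the two partners; up to 0.5 kcal/mol counts as about the same. The calculation gives a barrier of 16.9 kcal/mol in the gas phase. For acetonitrile, the conductor-like model raises the barrier by 1.9 kcal/mol; SMD raises it by 0.7 kcal/mol. For toluene, the conductor-like model raises the barrier by 1.0 kcal/mol; SMD lowers it by 0.3 kcal/mol: the second counts as about the same as in the gas phase. Of the two solvents in the conductor-like model, acetonitrile gives the higher barrier, by 0.9 kcal/mol. By charge is meant the IAO charge. The labelled atoms are C1, N9 and N3 of the nitrile imine and C7 and C8 of the enol ether; at them C1-C8 and N3-C7 form, C1-N9 is drawn triple on one side and double on the other, and C8-C7 drops to a single bond. The labelled atoms bear 0.33 e less charge, whatever its sign, at the transition state than at the reactant end of the path. In every 100 steps computed alike whose labelled atoms bear over 0.10 e less charge, signs aside, at the transition state, acetonitrile in the conductor-like model lowers the barrier in 31, raises it in 33 and leaves it about the same in 36: this step belongs to the 33 with the higher barrier; in SMD acetonitrile raises this step's barrier.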